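`C1CC1[N+:2](=[CH2:8])[O-:4].CC[C:1]#[CH:6]>>CC[C:1]1=[CH:6][O:4][N:2](C2CC2)[CH2:8]1`

`c1ccc([N+:2](=[CH2:8])[O-:4])cc1.CC[C:1]#[CH:6]>>CC[C:1]1=[CH:6][O:4][N:2](c2ccccc2)[CH2:8]1`

The pair shown is made of two reactions of a single class: each time, from left to right as drawn, a 1,3-dipolar cycloaddition of a nitrone to an alkyne.

One group separates the two reactions: the cyclopropyl member carries a cyclopropyl group on N2 where the phenyl member carries a phenyl group. On the left-hand side of each stand two molecules. One is the nitrone, in which N2 bears the formal positive charge and is double-bonded to the methylene carbon C8 and single-bonded to O4, which bears the formal negative charge. The other is an alkyne with a triple bond between C1, which bears an ethyl group, and C6, which bears a hydrogen. On the right-hand side of each stands one neutral molecule with a five-membered ring, running O4, N2, C8, C1, C6. That ring contains two bonds absent from the left-hand side: C8-C1 and O4-C6. C8-N2 drops to a single bond. C1-C6 drops to a double bond. No bond is severed as drawn, and the two formal charges are gone. The changed group sits directly on N2, an atom whose bonds change, on both sides of both reactions; on the right-hand side N2 is a ring atom between C8 and O4.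

The four numbers rest on the structures optimised in the gas phase; one definition serves both members: right-hand side less left-hand side, taken between the separate, relaxed molecules of the two sides; reaction energies are ranked with their signs, the more negative being the lower, and not ranked at 1.0 kcal/mol or less apart; the reaction energies compared are electronic ones, from the single level B3LYP-D3(BJ)/def2-SVP.

In the gas phase the cyclopropyl member shows a reaction energy of -48.3 kcal/mol, the phenyl member one of -53.5 kcal/mol; the phenyl member's reaction energy is the lower of the two, by 5.2 kcal/mol.

In a conductor-like polarizable continuum model of acetonitrile the reaction energy of the cyclopropyl member is -43.9 kcal/mol and that of the phenyl member -48.7 kcal/mol; the phenyl member's reaction energy is the lower of the two, by 4.8 kcal/mol.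

The phenyl member's reaction energy less the cyclopropyl member's equals the energy of an exchange on paper, in which the phenyl member's reaction runs forwards and the cyclopropyl member's backwards.

Between the gas phase and the conductor-like model of acetonitrile the shifts in reaction energy are +4.4 kcal/mol for the cyclopropyl member, +4.8 kcal/mol for the phenyl member; the difference was -5.2 kcal/mol and becomes -4.8 kcal/mol: a change of 0.4 kcal/mol.

The count for this class covers 482 pairs built from 461 reactions: 0.4 kcal/mol is the median size of a difference's change, 5.3 kcal/mol that of a reaction energy's shift; in eight pairs out of ten the change is 0.9 kcal/mol or less; for the 315 pairs that can be ranked in the gas phase, the ranking in the conductor-like model of acetonitrile is the same in 285, reversed in none and too close to call in 30; this pair is one of the pairs counted for the class.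

If a further pair from the class is to be judged, estimate the difference in the conductor-like model of acetonitrile by the one in the gas phase; eight times out of ten the two lie within 0.9 kcal/mol; in 285 of the 315 ranked pairs the lower member stays the same; one reaction energy alone shifts by 5.3 kcal/mol in the median, at least double the 0.4 kcal/mol of a difference; the 0.9 kcal/mol reflects how the differences scatter, not how accurate the continuum model is.

The rule, applied to this pair, misses by 0.4 kcal/mol, within the 0.9 kcal/mol allowed; and the phenyl member keeps the lower reaction energy from the gas phase to the conductor-like model of acetonitrile.

How often such an estimate holds was counted on some computed cases of the class; for further cases it may hold less often.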